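The forecaster's first thought on seeing `Cc1ccc([N:4]=[N+:7]=[N-:6])cc1.C/[CH:2]=[CH:8]\C=O>>Cc1ccc([N:4]2[N:7]=[N:6][C@@H:8](C=O)[C@H:2]2C)cc1` was that the aldehyde would pull electron density out of the carbon-carbon double bond and leave C2 as the electrophilic end.

The step drawn here, read from left to right, is a 1,3-dipolar cycloaddition of an azide to an alkene. Partner A is `Cc1ccc([N:4]=[N+:7]=[N-:6])cc1`, which bears N4, N6 and N7, and partner B is `C/[CH:2]=[CH:8]\C=O`, which bears C2 and C8.

Reading the drawing atom by atom, N4 carries the methyl-substituted benzene ring, N7 is the middle nitrogen of the azide and N6 is its far end. The azide is drawn with a positive charge on N7 and a negative charge on N6. C2 carries a methyl group and C8 carries the aldehyde, and these two groups stand cis on the double bond. Two bonds form, N4-C2 and N6-C8, and a five-membered ring closes. N4-N7 drops to a single bond, and so does C2-C8.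

The forecaster reasoned that the benzene ring would feed into N4 and give that nitrogen the larger share of the azide's donor character. It expected N4-C2 to be the shorter contact at the transition state and N6-C8 to trail it, since C8 should be the less electrophilic carbon. The forecaster argued that the azide would have to bend and give up stabilisation, and that two partners would have to be tied together. The forecaster concluded that these costs would fix the barrier above the complex of the two partners, and that such an addition should not be fast. The forecaster pictured a ring only partly developed at the transition state and concluded that it would sit central on the path.

Now the calculated structure, starting from the bonds that must form. Along the path the bonds change in one stage. The transition state is the s-cis one: the oxygen of the aldehyde lies on the same side of its bond to C8 as the double bond C2-C8. The optimised structure has N4-C2 at 2.06 Å at the transition state. The forecast of 2.12 Å for N4-C2 came out 0.06 Å too long, which counts as a hit. For the new bond to the carbon that carries the aldehyde, the same structure has N6-C8 at 2.19 Å. The forecast of 2.30 Å for N6-C8 came out 0.11 Å too long, which counts as a hit. The finished ring carries N4-C2 at 1.48 Å at the product end of the path and N6-C8 at 1.48 Å.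

A second way to read the same structure is by its bonds and their strength. Charges are IAO charges and bond orders are Wiberg bond orders in the IAO basis, at B3LYP-D3(BJ)/def2-SVP. The two contacts show N4-C2 with a bond order of 0.38 at the transition state and N6-C8 with a bond order of 0.34. The bonds that were there from the start show N4-N7 with a bond order of 1.37, C2-C8 with a bond order of 1.41 and N7-N6 with a bond order of 2.10. Set against the finished bonds, N4-C2 stands at 40% of its change in bond order, and N6-C8 stands at 34% of its change in bond order. The two forming bonds have made 37% of their change in bond order on average. As for where the saddle point sits on the path, the blind forecast that the transition state would be central does not hold: the saddle point is early.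

Turning to the frontier orbitals, the gap from the HOMO of partner A to the LUMO of partner B at B3LYP-D3(BJ)/def2-SVP, 4.3 eV, is smaller than the gap from the HOMO of partner B to the LUMO of partner A at B3LYP-D3(BJ)/def2-SVP, 5.9 eV.

That leaves the energy of the step. The setting, unless another is named: free energy (harmonic, 1 atm), ωB97M-V/def2-TZVP//B3LYP-D3(BJ)/def2-SVP, the gas phase, with a barrier measured from the complex of the two partners. The cost of bending the two molecules into their saddle-point shapes comes first, set against what they gain from each other. The 21.4 kcal/mol of electronic energy to distort partner A, the 7.9 kcal/mol of electronic energy to distort partner B and the electronic interaction energy of -18.4 kcal/mol between them add up to the barrier of 10.9 kcal/mol in electronic energy above the separated molecules at B3LYP-D3(BJ)/def2-SVP in the gas phase.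

Next comes the free energy. Seen from end to end, the step has a reaction energy that comes to -15.7 kcal/mol in free energy (harmonic, 1 atm) between the minima at the two ends of the path at ωB97M-V/def2-TZVP//B3LYP-D3(BJ)/def2-SVP in the gas phase. The climb itself is a barrier that comes to 24.4 kcal/mol in free energy (harmonic, 1 atm) above the complex of the two partners at ωB97M-V/def2-TZVP//B3LYP-D3(BJ)/def2-SVP in the gas phase. The blind forecast of 27.0 kcal/mol for the barrier in free energy (harmonic, 1 atm) above the complex of the two partners at ωB97M-V/def2-TZVP//B3LYP-D3(BJ)/def2-SVP in the gas phase came out 2.6 kcal/mol too high.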